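The first molecule, `CC(=O)/[CH:1]=[N+:6](/C)[O-:4]`, has C1 double-bonded to N6. C1 carries an acetyl group and one hydrogen. N6 bears a formal positive charge, a methyl group and O4, which holds the formal negative charge. The second molecule, `C1[CH:9]=[CH:8]1`, is a ring of three carbons in which C9 and C8 share the double bond and both are joined to the one methylene carbon.

Which bonds must change to reach `CC(=O)[C@@H:1]1[N:6](C)[O:4][C@@H:8]2C[C@H:9]12`? C1-C9 forms and O4-C8 forms. C1-N6 drops to a single bond, and C9-C8 drops to a single bond as well. The carbon ring of three atoms stays intact and ends up sharing the C9-C8 edge with a new ring of five atoms as drawn.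

What shape does the saddle point take? The reacting atoms C1, N6, O4, C8 and C9 form a ring of five atoms there; the approach is exo and the acetyl carbonyl group is s-trans to the reacting C1-N6 double bond. This geometry, like the minima on both sides, was optimised at B3LYP-D3(BJ)/def2-SVP in the gas phase.

How high is the barrier, and how does the number differ between the levels applied to these geometries? A convention comes before any energy: what follows is electronic energy at B3LYP-D3(BJ)/def2-SVP in the gas phase wherever nothing else is named, with each barrier counted from the separated molecules.

At the geometry's own level the calculation finds a barrier of 4.6 kcal/mol in electronic energy above the separated molecules at B3LYP-D3(BJ)/def2-SVP in the gas phase. Beside it stands a reaction energy in electronic energy between the separate, relaxed molecules of the two sides at B3LYP-D3(BJ)/def2-SVP in the gas phase that comes to -51.3 kcal/mol.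

What does a change of functional in the same basis set give? The single points yield a barrier of 3.8 kcal/mol in electronic energy above the separated molecules at PBE0-D3(BJ)/def2-SVP//B3LYP-D3(BJ)/def2-SVP in the gas phase. As for the shift, going from B3LYP-D3(BJ)/def2-SVP to PBE0-D3(BJ)/def2-SVP//B3LYP-D3(BJ)/def2-SVP, in electronic energy in the gas phase, moves the barrier, counted from the separated molecules, by 0.8 kcal/mol, which counts as about the same.

What comes with the next basis set? Here the result is a barrier of 7.1 kcal/mol in electronic energy above the separated molecules at PBE0-D3(BJ)/def2-TZVP//B3LYP-D3(BJ)/def2-SVP in the gas phase. Going from B3LYP-D3(BJ)/def2-SVP to PBE0-D3(BJ)/def2-TZVP//B3LYP-D3(BJ)/def2-SVP, in electronic energy in the gas phase, raises the barrier, counted from the separated molecules, by 2.5 kcal/mol.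

One level remains. It returns a barrier of 8.8 kcal/mol in electronic energy above the separated molecules at ωB97X-D/6-311+G(d,p)//B3LYP-D3(BJ)/def2-SVP in the gas phase. Going from B3LYP-D3(BJ)/def2-SVP to ωB97X-D/6-311+G(d,p)//B3LYP-D3(BJ)/def2-SVP, in electronic energy in the gas phase, raises the barrier, counted from the separated molecules, by 4.2 kcal/mol.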